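An aryl azide carrying a fluorine on its benzene ring meets allyl methyl ether, an alkene with a methoxymethyl group on one end of its double bond.

`Fc1ccc([N:5]=[N+:4]=[N-:2])cc1.COC[CH:8]=[CH2:1]>>COC[C@H:8]1[N:2]=[N:4][N:5](c2ccc(F)cc2)[CH2:1]1`

The product as drawn is a five-membered ring of three nitrogens and two carbons. Two bonds form, N5-C1 and N2-C8. In the calculation, the reactant end of the path is one complex in which the two partners lie side by side.

Bond by bond, the Wiberg order (IAO basis, at B3LYP-D3(BJ)/def2-SVP) at the reactant end of the path, then at the transition state, then at the product end: N5-C1 0.00, 0.33, 0.97; N2-C8 0.00, 0.36, 0.98; N5-N4 1.51, 1.38, 1.16; C1-C8 1.97, 1.55, 0.99; N2-N4 2.31, 2.11, 1.80.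

N2-C8 joins the terminal nitrogen of the azide to the alkene carbon that bears the methoxymethyl group. The transition state has a single imaginary frequency of 411i cm-1; of the stretching of the two forming bonds in that mode N2-C8 makes up the largest share, 56%.

In e, and once more in the order reactant end of the path, transition state, product end, the labelled atoms bear these IAO charges, at B3LYP-D3(BJ)/def2-SVP: N5 -0.25, -0.18, -0.05; N4 0.34, 0.19, -0.02; N2 -0.17, -0.16, -0.19; C1 -0.29, -0.25, -0.18; C8 -0.13, -0.14, -0.03.

N4 is the middle nitrogen of the azide, drawn with a formal positive charge in the starting material and with none in the product ring. By the computed charges, among the labelled atoms N4 has become more negative by 0.15 e on the way to the transition state, more than any other. Most of the shift in charge on the labelled atoms comes after the transition state. N4 sits between N5, which holds the fluorophenyl group, and N2, the azide terminus. The Wiberg orders of an atom's own changing bonds, summed at the reactant end of the path, then at the transition state, then at the product end: N4 (N5-N4 and N2-N4): 3.82, 3.49, 2.96, with a value at the transition state that is neither its lowest nor its highest by as much as 0.10.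

For the ring closure between the azide group and the alkene, the calculation finds a 17.7 kcal/mol barrier in electronic energy above the separated molecules at ωB97M-V/def2-TZVP//B3LYP-D3(BJ)/def2-SVP in the gas phase.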